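Today's case is on the board, so read it with me from left to right: `C[N:4]=[N+:2]=[N-:8].FC(F)(F)OC[C:9]#[CH:1]>>C[n:4]1[n:2][n:8][c:9](COC(F)(F)F)[cH:1]1`. The first thing the forecaster thought was that the trifluoromethoxy group on the methylene at C9 would pull only weakly on the triple bond. As drawn, from left to right, this step is a 1,3-dipolar cycloaddition of an azide to an alkyne. Partner A is `C[N:4]=[N+:2]=[N-:8]`, which bears N2, N4 and N8, and partner B is `[CH:1]#[C:9]COC(F)(F)F`, which bears C1 and C9. You can read the essentials straight off the drawing. Two bonds form, N4-C1 and N8-C9. N2 stands between N4 and N8 in the chain of nitrogens. The product is a five-membered ring with the methyl group on N4 and the side chain on C9, and C1 keeps its hydrogen.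

Now put yourself in the forecaster's chair, with structures and nothing else. What did they say about the climb? It reasoned that the triple bond should behave close to that of a plain terminal alkyne. The forecaster reasoned that the azide should be a plain dipole as well. It argued that both partners would give up pi bonding before the new ring could repay any of it. It concluded that the step should be intrinsically slow.

And the two forming bonds, how would they look at the transition state? The forecaster reasoned that the pull at C9 should make C1 the more electrophilic carbon. It mistakenly thought of N4 as the less nucleophilic end, though in an azide the substituted nitrogen is the more nucleophilic one. It expected N4-C1 to stand somewhat ahead of N8-C9, and it expected the bond to the substituted carbon to lag. Both should stay well short of their final lengths, the forecaster reasoned.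

And the overall look of the transition state? The forecaster pictured the ring as already well organised there. It assumed a strongly exothermic step as well. It concluded that the transition state should be central.

Now leave that chair and turn to the calculation, taking the items one at a time. You need the convention in hand: the level is ωB97M-V/def2-TZVP//B3LYP-D3(BJ)/def2-SVP in the gas phase, the energies are given in electronic energy and a barrier is counted from the complex of the two partners, unless something else is named.

How far down does the whole step run? The calculation has a -74.6 kcal/mol reaction energy at ωB97M-V/def2-TZVP//B3LYP-D3(BJ)/def2-SVP in the gas phase, in electronic energy, between the minima at the two ends of the path.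

What does it take to reach the transition state? Each partner pays to distort, and the two then interact. The electronic distortion energy of partner B at B3LYP-D3(BJ)/def2-SVP in the gas phase, 7.1 kcal/mol, is smaller than that of partner A, 16.8 kcal/mol. The 16.8 kcal/mol of electronic energy to distort partner A, the 7.1 kcal/mol of electronic energy to distort partner B and the electronic interaction energy of -12.4 kcal/mol between them add up to the barrier of 11.5 kcal/mol in electronic energy above the separated molecules at B3LYP-D3(BJ)/def2-SVP in the gas phase.

Which frontier pairing lies closer, you may ask? The gap from the HOMO of partner A to the LUMO of partner B at B3LYP-D3(BJ)/def2-SVP, 7.1 eV, and the gap from the HOMO of partner B to the LUMO of partner A at B3LYP-D3(BJ)/def2-SVP, 7.2 eV, are about the same.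

And how high is the climb from the complex? The computed path has a 20.5 kcal/mol barrier at ωB97M-V/def2-TZVP//B3LYP-D3(BJ)/def2-SVP in the gas phase, in electronic energy, above the complex of the two partners. The blind forecast of 27.0 kcal/mol for the barrier in electronic energy above the complex of the two partners at ωB97M-V/def2-TZVP//B3LYP-D3(BJ)/def2-SVP in the gas phase turned out 6.5 kcal/mol too high.

Let us go to the transition state itself and look at the forming bonds. The optimised structure has an N4-C1 distance of 2.15 Å at the transition state. The forecast of 2.18 Å for N4-C1 turned out 0.03 Å too long, which counts as a hit. On the other side of the ring, the same structure has an N8-C9 distance of 2.24 Å. The forecast of 2.30 Å for N8-C9 turned out 0.06 Å too long, which counts as a hit.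

Where are these two bonds headed? The finished ring has an N4-C1 distance of 1.36 Å at the product end of the path and an N8-C9 distance of 1.36 Å.

One more convention comes in here: charges are IAO charges and bond orders are Wiberg bond orders in the IAO basis, at B3LYP-D3(BJ)/def2-SVP. The forming bonds carry a bond order of 0.29 for N4-C1 at the transition state and a bond order of 0.26 for N8-C9. Within the partners themselves, you find a bond order of 1.47 for N4-N2, a bond order of 2.13 for N2-N8 and a bond order of 2.55 for C1-C9.

Does charge pass from one molecule to the other on the way up? Partner A has given up 0.03 e of charge at the transition state, and partner B has taken up 0.03 e of charge at the transition state.

How far have the forming bonds come? N4-C1 has made 23% of its change in bond order at the transition state, and N8-C9 has made 19% of its change in bond order. On average the two forming bonds stand at 21% of their change in bond order. The calculation assigns the step a synchronicity of 0.93 at the transition state, and along the path the bonds change in one stage. At the transition state, N4-C1 and N8-C9 are about equally far along. The blind forecast that the transition state would be central does not hold: the transition state is early.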